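`C=[N:6]/C(N)=[C:2](/C)[CH:9]=C`

Student: What has to happen in this step, and how high does its barrier come out when the level of theory is changed?

Tutor: Begin with the bonds. C9-N6 forms and C2-C9 breaks, and no further bond is made or lost. Write the whole change out as `C=[N:6]/C(N)=[C:2](/C)[CH:9]=C>>C=[N+:6](/C(N)=[C-:2]/C)[CH:9]=C` and look at where the labelled atoms sit. In the reactant `C=[N:6]/C(N)=[C:2](/C)[CH:9]=C`, C9 is the inner carbon of a vinyl group, and it is attached to C2, which also carries a methyl group and is double-bonded to the carbon that bears the amino group. N6 hangs on that same amino-bearing carbon and is double-bonded to a terminal methylene group. The vinyl group therefore leaves C2 and arrives at N6, two atoms along the chain. In the product `C=[N+:6](/C(N)=[C-:2]/C)[CH:9]=C`, N6 is drawn with a formal positive charge and C2 with a formal negative charge, while the reactant is drawn with no formal charges at all.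

Two questions are open. How high is the saddle point for this shift of the vinyl group? And how does that number differ when other levels are applied as single points to the saddle point and the minima on both sides of it?

A convention comes before any number: unless something else is named, an energy here is an electronic energy at B3LYP-D3(BJ)/def2-SVP in the gas phase, and a barrier is counted from the minimum at the reactant end of the path. For the vinyl shift the calculation finds a barrier in electronic energy above the minimum at the reactant end of the path at B3LYP-D3(BJ)/def2-SVP in the gas phase that comes to 80.4 kcal/mol. The price of the charge-separated product is a reaction energy in electronic energy between the minima at the two ends of the path at B3LYP-D3(BJ)/def2-SVP in the gas phase that comes to 68.5 kcal/mol.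

Now take the other levels one after another. The next one yields a barrier in electronic energy above the minimum at the reactant end of the path at M06-2X/def2-TZVP//B3LYP-D3(BJ)/def2-SVP in the gas phase that comes to 80.9 kcal/mol. As for the shift, going from B3LYP-D3(BJ)/def2-SVP to M06-2X/def2-TZVP//B3LYP-D3(BJ)/def2-SVP, in electronic energy in the gas phase, moves the barrier, counted from the minimum at the reactant end of the path, by 0.5 kcal/mol, which counts as about the same. Its product end shows a reaction energy in electronic energy between the minima at the two ends of the path at M06-2X/def2-TZVP//B3LYP-D3(BJ)/def2-SVP in the gas phase that comes to 69.5 kcal/mol. The remaining level returns a barrier in electronic energy above the minimum at the reactant end of the path at ωB97M-V/def2-TZVP//B3LYP-D3(BJ)/def2-SVP in the gas phase that comes to 81.2 kcal/mol, with a reaction energy in electronic energy between the minima at the two ends of the path at ωB97M-V/def2-TZVP//B3LYP-D3(BJ)/def2-SVP in the gas phase that comes to 69.9 kcal/mol. Going from B3LYP-D3(BJ)/def2-SVP to ωB97M-V/def2-TZVP//B3LYP-D3(BJ)/def2-SVP, in electronic energy in the gas phase, moves the barrier, counted from the minimum at the reactant end of the path, by 0.8 kcal/mol, which counts as about the same.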